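Put two starting structures next to each other, the first reaction's `C[C@H:1]1[C:12](=O)[O:5]N[C:3]1=O` and the second reaction's `C[c:8]1[n:9][cH:13][c:11](N)[nH:6]1`, and read them atom by atom with me.

Stay with the first reaction for now. What kind of molecule is it? You see a ring of five atoms: C1, C12, O5, an unlabelled nitrogen that carries a hydrogen, and C3. C1 is a stereocentre that bears a methyl group and a hydrogen. C12 and C3 are each a carbonyl carbon, and C1 stands between them. O5 links C12 to the nitrogen, and the nitrogen links on to C3.

What does this ring turn into? The whole change is `C[C@H:1]1[C:12](=O)[O:5]N[C:3]1=O>>C[CH:1]=[C:12]=O.O=[C:3]1N[O:5]1`. Two molecules stand on the right. One is `C[CH:1]=[C:12]=O`, a chain in which the methyl-bearing C1 is doubly bonded to C12 and C12 is doubly bonded to its oxygen. The other is `O=[C:3]1N[O:5]1`, a ring of three atoms made of C3, the nitrogen and O5, with the carbonyl oxygen still on C3. Which bonds have to change for that? C3-O5 forms, and this new bond closes the small ring. C1-C3 breaks and C12-O5 breaks, and the ring of five is then open at two places. C1-C12 rises to a double bond. The nitrogen keeps both of its ring neighbours, O5 and C3. At the transition state the reacting atoms C1, C12, O5 and C3 form a ring of four atoms.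

Now the second reaction. Its starting molecule is again a ring of five atoms, this time with two nitrogens in it: C8, N9, C13, C11 and N6. C8 bears a methyl group, C13 a hydrogen, C11 an amino group and N6 a hydrogen. It holds carbon, nitrogen and hydrogen and nothing else.

Where does it go? The change is `C[c:8]1[n:9][cH:13][c:11](N)[nH:6]1>>[H]/[N:6]=[C:11](\N)[CH:13]1[N:9]=[C:8]1C`. One molecule stands on the right, `[H]/[N:6]=[C:11](\N)[CH:13]1[N:9]=[C:8]1C`. What is new in it? A ring of three atoms, C13, N9 and C8, with the methyl group still on C8. C8-C13 forms and closes that ring. N6-C8 breaks and opens the ring of five. N6-C11 rises to a double bond, and C8-N9 rises to a double bond. C11-C13 drops to a single bond, and C13-N9 drops to a single bond. What hangs on C13 at the end? C11, with its amino group and with the doubly bonded N6, which keeps its hydrogen.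

Step back and compare the drawings. Both reactions start from a five-membered ring with a methyl group and two ring atoms other than carbon. Both end with a three-membered ring that was not there at the start. In each, one bond forms. The first reaction breaks two bonds, the second one. The first starts with two carbonyl groups and a stereocentre; the second starts with an amino group and has no oxygen at all. The small ring of the first reaction leaves as a molecule of its own, while that of the second stays tied to the rest of the skeleton.

Sorting the pair by counts of molecules and by the part that hydrogen plays, the first reaction turns one molecule into two, the second reaction one into one; in neither is a hydrogen among the atoms whose bonds form or break. Much else differs, and you have just read it off the drawings.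

How high is each barrier, and what happens to it on the way from electronic energy to free energy?

All barriers here stand at ωB97M-V/def2-TZVP on geometries from B3LYP-D3(BJ)/def2-SVP in the gas phase; each barrier is counted from the minimum at the reactant end of the path. The frequencies at B3LYP-D3(BJ)/def2-SVP give the zero-point and thermal terms; the temperature is 298.15 K.

The barrier of the first reaction, kind by kind, in kcal/mol: 90.0 (electronic energy), 86.3 (with zero-point energy), 86.8 (enthalpy), 85.7 (free energy, harmonic, 1 atm), 85.7 (free energy, low modes after Grimme, 1 M). The second reaction's barrier in kcal/mol: electronic energy 90.8; with zero-point energy 87.1; enthalpy 87.5; free energy (harmonic, 1 atm) 86.8; free energy (low modes after Grimme, 1 M) 86.9.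

What does zero-point energy do to each? In the calculation, zero-point energy shifts the first reaction's barrier by -3.7 kcal/mol and the second's by -3.7 kcal/mol: the two steps are about the same. Next comes the step out of enthalpy: going from enthalpy to free energy (harmonic, 1 atm) moves the first reaction's barrier by -1.1 kcal/mol and the second's by -0.7 kcal/mol: about the same step in both. And the change of standard state? Moving the standard state from 1 atm to 1 M leaves both free-energy barriers as they are: in each reaction one species goes in and one saddle point comes out.

How do these zero-point steps stand among other computed reactions of the same sort? -3.7 kcal/mol is the first reaction's zero-point step; the 1,588 computed reactions in which one molecule ends as more have a median of -4.2 kcal/mol, with the first tenth at -6.1 kcal/mol and the last at -2.3 kcal/mol: it lies between the two tenths. Among the 5,363 computed reactions in which one molecule stays one the zero-point step has a median of -2.2 kcal/mol and its first and last tenth at -3.9 kcal/mol and -0.9 kcal/mol: the second reaction's, -3.7 kcal/mol, lies between these two tenths.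

Now set the two barriers against each other: the first reaction's barrier less the second's is -0.8 kcal/mol in electronic energy and -1.2 kcal/mol in free energy (low modes after Grimme, 1 M): the gap moves by less than 1.0 kcal/mol.

One question is left: do pairs of this kind sort their zero-point steps by whether a molecule ends as more? In 66 of 100 pairs of this kind the zero-point step is the lower for the reaction whose molecule ends as more; in this pair the two steps are about the same.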